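`N#Cc1ccc([N:7]=[N+:9]=[N-:6])cc1.O=[N+]([O-])[CH:3]=[CH2:8]>>N#Cc1ccc([N:7]2[N:9]=[N:6][CH2:8][C@@H:3]2[N+](=O)[O-])cc1`

`N#Cc1ccc([N:7]=[N+:9]=[N-:6])cc1.C[CH:3]=[CH2:8]>>C[C@H:3]1[N:7](c2ccc(C#N)cc2)[N:9]=[N:6][CH2:8]1`

One class holds both reactions shown: taken from left to right as drawn, either one is a 1,3-dipolar cycloaddition of an azide to an alkene.

One group is swapped between these two drawings: the nitro member carries a nitro group on C3, and the methyl member carries a methyl group on that carbon.

On the left-hand side of each reaction stand two separate molecules. One is the azide, a chain of three nitrogens, N7, N9 and N6, with N7 attached to a benzene ring that has a cyano group at the opposite ring position. The other is the alkene, with C3 doubly bonded to C8; C8 is a methylene end, and C3 has the varied group and one hydrogen. On the right-hand side stands a single molecule built around a five-membered ring of N7, N9, N6, C8 and C3.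

In both members the right-hand side has two bonds that the left-hand side lacks: N7-C3 and N6-C8. C3-C8 drops to a single bond, and so does N7-N9. The drawing parts no pair of atoms outright: what is gone is one of the two bonds in each of those links.

The varied group is attached directly to C3 on both sides, and C3 is one of the atoms whose bonds change. On the left it is an alkene carbon; on the right it is a ring carbon bonded to N7 and C8. In the ring, the group's carbon neighbours the nitrogen that bears the benzene ring.

Lower means further towards the negative; at 1.0 kcal/mol or less apart, two reaction energies are too close to call; both reaction energies are defined alike: the difference between the separate, relaxed molecules of the two sides, with the left-hand side subtracted; only the medium changes; the reaction energies stay electronic and at B3LYP-D3(BJ)/def2-SVP; structures are not part of the comparison: reactants and products are the gas-phase ones in both media.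

The reaction energies in the gas phase are -29.0 kcal/mol (the nitro member) and -29.7 kcal/mol (the methyl member); with a difference of 0.7 kcal/mol no lower member is named.

In a conductor-like polarizable continuum model of acetonitrile the nitro member shows a reaction energy of -29.7 kcal/mol, the methyl member one of -32.2 kcal/mol: the methyl member is lower in reaction energy by 2.5 kcal/mol.

The difference, the methyl member's reaction energy less the nitro member's, is itself a reaction energy: that of a formal exchange, the methyl member's reaction run forwards and the nitro member's run backwards.

Putting the conductor-like model of acetonitrile in place of the gas phase shifts the nitro member's reaction energy by -0.7 kcal/mol and the methyl member's by -2.5 kcal/mol: the difference goes from -0.7 kcal/mol to -2.5 kcal/mol, a change of 1.8 kcal/mol.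

From 758 reactions of this class 837 pairs were formed and counted: this change of medium shifts a reaction energy by 1.0 kcal/mol and the difference within a pair by 0.5 kcal/mol, median sizes; in eight pairs out of ten the difference changes by at most 1.3 kcal/mol; a lower member is named in the gas phase in 574 pairs; in the conductor-like model of acetonitrile that member stays lower in 505, gives way in 8, and the call is too close in 61; the pairs counted for the class include this pair.

For one more pair from the class, carry the difference in the gas phase over unchanged; eight times out of ten the difference in the conductor-like model of acetonitrile lies within 1.3 kcal/mol of that; in 505 of the 574 ranked pairs the lower member stays the same; for a single reaction energy the median shift is 1.0 kcal/mol: at least twice a difference's 0.5 kcal/mol; whether the continuum model is right in itself, these counts do not say.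

Held against that rule, this pair's difference changes by 1.8 kcal/mol, outside the rule's 1.3 kcal/mol; no ranking can be given in the gas phase; in the conductor-like model of acetonitrile the methyl member is the lower.

How often such an estimate holds was counted on some computed cases of the class; for further cases it may hold less often.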